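`FC(F)(F)[C:5]#[N+:4][O-:2].COC(=O)C1=CC(=O)[CH:6]=[CH:9]C1=O`

Two new bonds have to be made: C5-C9 forms and O2-C6 forms, in the same step, and no bond has to be broken outright. C5-N4 drops from a triple to a double bond, and C9-C6 drops to a single bond.

The molecule that brings C5, N4 and O2 is `FC(F)(F)[C:5]#[N+:4][O-:2]`, a three-atom unit with a trifluoromethyl group on C5, a formal positive charge on N4 and a formal negative charge on O2. C5 carries no other substituent, and O2 is bonded to N4 alone.

The other molecule is `COC(=O)C1=CC(=O)[CH:6]=[CH:9]C1=O`, a quinone with a methyl ester on its ring. That ring holds six carbon atoms, and two of them are ketone carbons. C6 and C9 are the two ends of the ring double bond that carries no ester, and each of them bears one hydrogen. The ketone carbon next to C9 is attached to the ring carbon that holds the ester. The ketone carbon next to C6 is attached to the ring carbon that bears a hydrogen, and those two ring carbons, the ester carbon and its hydrogen-bearing neighbour, are joined by the second ring double bond.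

The product is `COC(=O)C1=CC(=O)[C@@H:6]2[O:2][N:4]=[C:5](C(F)(F)F)[C@@H:9]2C1=O`. It has a new ring of five atoms, fused to the old carbon ring. Going round the new ring, one meets C6, O2, N4, C5 and C9, and C6 and C9 are the atoms shared by the two rings. C6 now holds O2 and its hydrogen, and C9 holds C5 and its hydrogen. The trifluoromethyl group stays on C5. The methyl ester stays on its ring carbon, still part of the remaining ring double bond, and both ketones stay in place, one of them attached to C9 and the other to C6.

A card of this reaction's class is counted over 54 reactions that we have computed ourselves, each with a path that joins its two ends; each is, as drawn, a 1,3-dipolar cycloaddition of a nitrile oxide to an alkene; all of them pair a nitrile oxide with a doubly activated cyclic alkene. The level is ωB97M-V/def2-TZVP//B3LYP-D3(BJ)/def2-SVP in the gas phase, the energies are electronic, and a barrier counts from the separated molecules. On the card the middle eight tenths of the barriers run from 5.1 kcal/mol to 12.6 kcal/mol, around a median of 7.4 kcal/mol. As an estimate for a member left out, the median of the others has a mean absolute error of 2.3 kcal/mol; for 56% of the members it lies within two kcal/mol. For this reaction the estimate, the median of the other members, is 7.3 kcal/mol. Calculated, the barrier is 9.4 kcal/mol. This barrier lies inside the span in which eight of ten of the card's barriers lie. At 2.1 kcal/mol too low, the estimate's miss is about as large as the card's mean error of 2.3 kcal/mol. At the saddle point, for C5-C9 eight of ten of the card's reactions have 2.11 Å to 2.24 Å, the card estimates 2.17 Å, and the calculation gives 2.16 Å; for O2-C6 eight of ten of the card's reactions have 2.20 Å to 2.38 Å, the card estimates 2.29 Å, and the calculation gives 2.38 Å. As judged by how far its bonds have changed, the saddle point is early.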